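Two bonds have to be made and two broken in `O=C(C[CH:2]([NH2:6])[CH3:5])[CH:1]=[CH2:9]>>[H]/[N:6]=[CH:2]/CC(=O)[CH:1]([CH3:9])[CH3:5]`. C9-H6 and C5-C1 form, while N6-H6 and C2-C5 break. Read the left side atom by atom. C2 carries the nitrogen N6, the methyl carbon C5, one hydrogen and a methylene group, and that methylene group is joined to the carbonyl carbon. The carbonyl carbon also carries the vinyl group, with C1 bonded to it and C9 at the outer end. On the right side C1 carries two methyl groups, C5 and C9, and C2 is joined to N6 by a double bond, with one hydrogen left on N6. So C5 moves from C2 to C1, and H6 moves from N6 to C9. C2-N6 rises to a double bond, and C1-C9 drops to a single bond. At the transition state the reacting atoms form a ring of six atoms: C1, C9, H6, N6, C2 and C5.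

One carbon and one hydrogen change partners in this single step, and following them takes numbers. What follows is electronic energy at B3LYP-D3(BJ)/def2-SVP in the gas phase wherever nothing else is named, with each barrier counted from the minimum at the reactant end of the path; the bond orders are of Wiberg's kind, in the IAO basis.

Follow C5, held in C2-C5 and bound for C5-C1, and H6, held in N6-H6 and bound for C9-H6. 4% into the stretch of the path in which the bonds change, the electronic energy at B3LYP-D3(BJ)/def2-SVP in the gas phase stands at 42.3 kcal/mol above the minimum at the reactant end of the path; C9-H6 is 2.13 Å long (bond order 0.02), C5-C1 is 2.60 Å long (0.02), N6-H6 is 1.02 Å long (0.90), C2-C5 is 1.94 Å long (0.85).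

Where on the path does the transition state lie? The transition state comes at 61% of the stretch of the path in which the bonds change. The four forming and breaking bonds have made 41% of their change in bond order at the transition state, on average: by that measure (under 40% early, over 60% late) it is central; where it lies on the way, in per cent of the stretch, is another measure.

How high does the path climb to reach it? The climb comes out as an 81.8 kcal/mol barrier in electronic energy above the minimum at the reactant end of the path at B3LYP-D3(BJ)/def2-SVP in the gas phase. Beside it stands a 91.0 kcal/mol barrier in electronic energy above the minimum at the reactant end of the path at ωB97M-V/def2-TZVP//B3LYP-D3(BJ)/def2-SVP in the gas phase.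

Back to the same four bonds, C2-C5, C5-C1, N6-H6 and C9-H6, at the saddle point. 61% into the stretch of the path in which the bonds change, the electronic energy at B3LYP-D3(BJ)/def2-SVP in the gas phase stands at 81.8 kcal/mol above the minimum at the reactant end of the path; C9-H6 is 1.71 Å long (bond order 0.19), C5-C1 is 2.15 Å long (0.44), N6-H6 is 1.10 Å long (0.70), C2-C5 is 2.54 Å long (0.24).

At 61% of that stretch the path is not yet at its end: the energy there lies 86.3 kcal/mol above the minimum at the product end of the path. The calculation finds a reaction energy in electronic energy between the minima at the two ends of the path at B3LYP-D3(BJ)/def2-SVP in the gas phase that comes to -4.5 kcal/mol.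

Do the bonds change together or one after the other? Along the path C2-C5 changes before C5-C1, and along the path C9-H6 lags behind C2-C5. Along the path the bonds change in one stage.

Of C2-C5 and C5-C1, which has come further at the transition state? At the transition state, C5-C1 is less advanced than C2-C5. In numbers, C2-C5 reaches half of its change at 40% of the stretch of the path in which the bonds change, and C5-C1 reaches half of its change at 64% of that stretch.

And the two bonds at H6, N6-H6 and C9-H6? Along the path N6-H6 and C9-H6 change together.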